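Exam question: what does "the barrier" of this step mean, and which numbers can stand for it?

In the step as drawn, `C[C:4](=[CH2:3])[C:9](c1cccc(Cl)c1)=[N+:2]=[N-:1]>>C[C:4]1=[C:9](c2cccc(Cl)c2)[N:2]=[N:1][CH2:3]1`, C9 carries the meta-chlorophenyl group and the two diazo nitrogens N2 and N1, its neighbour C4 carries a methyl group, and C3 is the methylene end of the vinyl group. The product `C[C:4]1=[C:9](c2cccc(Cl)c2)[N:2]=[N:1][CH2:3]1` holds a five-membered ring. C3-N1 forms, C3-C4 and C9-N2 drop to single bonds, and C4-C9 rises to a double bond. As drawn, from left to right, this step is a 1,5-electrocyclisation of a vinyldiazo compound to a 3H-pyrazole.

How high is the saddle point of this step? How far does that height move from one kind of energy to the next, and from one starting point of the count to another?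

Here the level is ωB97M-V/def2-TZVP//B3LYP-D3(BJ)/def2-SVP in the gas phase, energies are told in electronic energy and a barrier is measured from the reactant at its lowest located minimum, save where something else is named. In bare electronic energy, the calculation has a 24.8 kcal/mol barrier at ωB97M-V/def2-TZVP//B3LYP-D3(BJ)/def2-SVP in the gas phase, in electronic energy, above the reactant at its lowest located minimum. Zero-point energy is the vibrational energy that a molecule keeps even in its lowest vibrational state. Once it is included, the step has a 24.0 kcal/mol barrier at ωB97M-V/def2-TZVP//B3LYP-D3(BJ)/def2-SVP in the gas phase, in electronic energy with zero-point energy, above the reactant at its lowest located minimum. At B3LYP-D3(BJ)/def2-SVP in the gas phase, electronic energy with zero-point energy in place of electronic energy moves the barrier, counted from the reactant at its lowest located minimum, by 0.8 kcal/mol: the two values count as about the same.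

Enthalpy is the next kind of energy, and it comes with a 23.4 kcal/mol barrier at ωB97M-V/def2-TZVP//B3LYP-D3(BJ)/def2-SVP in the gas phase, in enthalpy, above the reactant at its lowest located minimum. At B3LYP-D3(BJ)/def2-SVP in the gas phase, enthalpy in place of electronic energy lowers the barrier, counted from the reactant at its lowest located minimum, by 1.4 kcal/mol.

Free energy comes after it, and the harmonic treatment yields a 24.9 kcal/mol barrier at ωB97M-V/def2-TZVP//B3LYP-D3(BJ)/def2-SVP in the gas phase, in free energy (harmonic, 1 atm), above the reactant at its lowest located minimum. Treating the low modes after Grimme leaves the step with a 24.7 kcal/mol barrier at ωB97M-V/def2-TZVP//B3LYP-D3(BJ)/def2-SVP in the gas phase, in free energy (low modes after Grimme, 1 atm), above the reactant at its lowest located minimum. The standard state is the remaining choice: the harmonic treatment then has a 24.9 kcal/mol barrier at ωB97M-V/def2-TZVP//B3LYP-D3(BJ)/def2-SVP in the gas phase, in free energy (harmonic, 1 M), above the reactant at its lowest located minimum, and the treatment after Grimme has a 24.7 kcal/mol barrier at ωB97M-V/def2-TZVP//B3LYP-D3(BJ)/def2-SVP in the gas phase, in free energy (low modes after Grimme, 1 M), above the reactant at its lowest located minimum. At B3LYP-D3(BJ)/def2-SVP in the gas phase, free energy (low modes after Grimme, 1 M) in place of electronic energy moves the barrier, counted from the reactant at its lowest located minimum, by 0.1 kcal/mol: the two values count as about the same.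

From where is the barrier counted? The values so far all start at one point of the reactant. The path itself opens at a minimum of its own, and from there the climb is a 23.9 kcal/mol barrier at ωB97M-V/def2-TZVP//B3LYP-D3(BJ)/def2-SVP in the gas phase, in electronic energy, above the minimum at the reactant end of the path.

Where does the step lead? The step shows a -12.0 kcal/mol reaction energy at B3LYP-D3(BJ)/def2-SVP in the gas phase, in electronic energy, between the minima at the two ends of the path. It ends with a -17.5 kcal/mol reaction energy at ωB97M-V/def2-TZVP//B3LYP-D3(BJ)/def2-SVP in the gas phase, in electronic energy, between the minima at the two ends of the path.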